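The bonds to be made and broken carry their heavy-atom labels in the reaction as drawn, `C[S@:5](=[O:6])[S:1][CH2:8]c1cc(F)cc(F)c1>>C[S:5][OH:6].Fc1cc(F)cc([CH:8]=[S:1])c1`: H8-O6 forms, H8-C8 breaks and S1-S5 breaks. As drawn, from left to right, this step is a syn elimination of a thiosulfinate over five centres, giving a thiocarbonyl compound and a sulfenic acid. On the left stands a single molecule, the thiosulfinate `C[S@:5](=[O:6])[S:1][CH2:8]c1cc(F)cc(F)c1`. Its sulfur S5 carries a methyl group, O6 through a double bond, and S1, and the drawing fixes the configuration at S5. S1 is joined to C8, a carbon that bears two hydrogens, H8 among them, and a phenyl ring. That ring has two fluorine atoms, each meta to the ring carbon bonded to C8. On the right stand two molecules. The sulfenic acid `C[S:5][OH:6]` has S5 bonded to the methyl group and to O6, and O6 bonded to the former H8: H8 passes from C8 to O6, and S5-O6 drops to a single bond. With S1 gone from S5, the drawn configuration at that sulfur is gone too. The thiocarbonyl compound `Fc1cc(F)cc([CH:8]=[S:1])c1` has C8 bonded to the difluorophenyl ring and to its one remaining hydrogen, and C8-S1 rises to a double bond. S1 now has C8 as its one partner. Only the level of the energy changes: the geometries are those of B3LYP-D3(BJ)/def2-SVP; by reaction energy is meant the difference between the separate, relaxed molecules of the two sides; the comparison is of electronic energies in the gas phase. This step's reaction energy is 14.1 kcal/mol at B3LYP-D3(BJ)/def2-SVP and 21.0 kcal/mol at B3LYP-D3(BJ)/def2-TZVP: a shift of +6.9 kcal/mol. For this class (83 counted steps), the same change of level shifts the reaction energy by +7.1 kcal/mol in the median, by +5.6 kcal/mol to +8.2 kcal/mol in eight of ten; among those counted, this step lies inside that span. For a further step in this class, its reaction energy at B3LYP-D3(BJ)/def2-SVP plus 7.1 kcal/mol stands for the one at B3LYP-D3(BJ)/def2-TZVP; the margin is 1.5 kcal/mol (how far the span above reaches from its median); such a margin covers the move from one level to the other and says nothing of the error left at the second. Worked on this step, 14.1 kcal/mol plus 7.1 kcal/mol makes 21.2 kcal/mol; the calculation at B3LYP-D3(BJ)/def2-TZVP has 21.0 kcal/mol; 0.2 kcal/mol apart, inside the margin.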